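Here is the first structure, `[C:7]([c:4]1[c:8](-[c:6]2[cH:2]ccc[c:1]2O)[cH:3]c(nc1N)-c1nc2ccccc2[nH]1)#N`, case A. Start at the benzimidazole end, step onto the pyridine ring at the carbon beside the ring nitrogen, pass C3 and arrive at C8, where the bond C8-C6 carries a phenol ring. The same pyridine also holds an amino group and a cyano group. Now the second structure, `c1[c:12](O)[c:17]([cH:15]cc1O)-[c:10]1[c:13](sc([c:16]1C#N)SC(C)C)[C:11](=[O:14])OCC`, case B. Start at the ethyl end of the ester, go through the carbonyl carbon C11 to C13 of a thiophene ring, and step to C10, where the bond C10-C17 carries a benzene ring with two hydroxy groups. The origin of energies and structures is a neural network potential named OrbMol v2. Both drawings join a heteroaromatic ring to a hydroxy-bearing benzene ring through a single bond. In each the step is a biaryl-type turn through the plane. They part at the heteroaromatic ring: case A has a pyridine at the axis, and case B has a thiophene with an ester beside the axis.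

Take case A first. Next to the axis of case A, C4 bears a cyano group, C3 bears a hydrogen, C1 bears a hydroxy group and C2 bears a hydrogen. Going through the plane brings C4 of case A past C2 and C3 past C1. Now for the numbers. Gas-phase electronic energy is meant, counted from the first minimum. The computation shows a 7.9 kcal/mol barrier for case A. One starting conformer of each molecule was followed. At the saddle point the twist of one ring against the other of case A comes to 0°; it is about 55° in the first minimum and about 55° in the second minimum. At the transition state, where C4 of case A meets C2, C7···H2 is down to 2.08 Å. End minus start of case A is 0.1 kcal/mol, too little to call one the lower.

Turn now to the thiophene. Next to the axis of case B, C12 bears a hydroxy group, C15 bears a hydrogen, C13 bears an acyl carbon and C16 bears a cyano group. In the flat form of case B C13 lines up with C15, and C16 with C12. The group joined through C11-C13 of case B turns as well. The path over the top takes a barrier of 19.0 kcal/mol for case B. The twist about C10-C17 of case B moves from about 60° through 3° in the transition state to about 60°. Where C13 of case B passes C15, the nearest approach is O14···H15 at 2.18 Å. The end minus the start of case B comes to 0.5 kcal/mol, and the two count as level.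

A word on the numbers for your file. The potential aims to copy ωB97M-V/def2-TZVPD. Both paths were traced the same way, from one minimum across the top to the next. One transition state was located per molecule, and more may exist. Set the two side by side now. From case A to case B the barrier goes up by 11.1 kcal/mol. Look again at the drawings: one ring is a pyridine with an amino group and a benzimidazole, the other a thiophene with an ester and a sulfur-linked isopropyl group. These are different molecules, so a gap in barrier need not come from the axis alone.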